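`[O:5]=[CH2:1].C[C:7](N)([OH:9])[CH2:4]N`

Student: If I swap the hydrogen on C7 for an amino group, what happens to the barrier and to the transition state?

Begin with what the drawings show. In both members formaldehyde, `[CH2:1]=[O:5]`, meets an amino alcohol. The amino member uses `C[C:7](N)([OH:9])[CH2:4]N` and the hydrogen member uses `C[CH:7]([OH:9])[CH2:4]N`. C7 carries a methyl group, the hydroxyl oxygen O9 with its hydrogen H9, the methylene carbon C4, and the group that varies. The varied group therefore sits directly on an atom that gives up a bond. Comparing reactants and products, C4-C7 breaks and H9-O9 breaks, while C1-C4 forms and O5-H9 forms. The reacting atoms form a ring of six atoms at the transition state. The products are `NCCO` in both members, beside `CC(N)=O` in the amino member and `CC=O` in the hydrogen member.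

What would one expect from the structures alone? The forecaster reasoned that the nitrogen lone pair on C7 could feed into the developing carbonyl and spread out the positive charge that would build on C7. It thought that the donation which stabilises the amide product would be at work at the transition state too. In the forecaster's view the hydrogen member would have only its methyl group to help. The forecaster argued that a carbon bearing both an amino and a hydroxyl group should be predisposed to expel a group and become a carbonyl. The forecaster expected the amino member to have the lower barrier.

A word on conventions: the level is B3LYP-D3/TZVP in the gas phase and the energies are given in electronic energy, unless something else is named; a barrier is counted from the separate reactants, each as the data set optimised it on its own. The energies are the RGD1 data set's own, at B3LYP-D3/TZVP; the set assigned each saddle point to its reaction with a trained classifier and reports no path followed from any of them at a DFT level; bond orders and charges are ours, at B3LYP-D3(BJ)/def2-SVP on the data set's geometries. On which member comes out below the other: the blind forecast that the amino member would have the lower barrier holds: the barrier in electronic energy at B3LYP-D3/TZVP in the gas phase (above the separate reactants, each as the data set optimised it on its own) for the hydrogen member, 54.0 kcal/mol, is higher than that for the amino member, 48.0 kcal/mol. As for the size of the difference, the blind forecast of 6.0 kcal/mol for the gap by which the amino member would lie below the other, both barriers taken in electronic energy at B3LYP-D3/TZVP in the gas phase (above the separate reactants, each as the data set optimised it on its own), came out exactly right, which counts as a hit. Stated from one member to the other, the barrier in electronic energy at B3LYP-D3/TZVP in the gas phase (above the separate reactants, each as the data set optimised it on its own) of the amino member lies 6.0 kcal/mol below that of the hydrogen member.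

Now the two transition states. For what follows, the charges are IAO charges and the bond orders are of Wiberg's kind, in the IAO basis, at B3LYP-D3(BJ)/def2-SVP on the data set's geometries. The group stands on C7. The bond to ask about next is C4-C7, and here the two members are about the same in the C4-C7 distance and the charge on H9, all at the transition state. Within the amino member, at the transition state of the amino member, C1-C4 is less advanced than C4-C7, and at the transition state of the amino member, H9-O9 is less advanced than C4-C7. Within the hydrogen member, at the transition state of the hydrogen member, C1-C4 is less advanced than C4-C7, and at the transition state of the hydrogen member, C4-C7 is further along than H9-O9. For the new carbon-carbon bond, C1-C4 at the transition state of the hydrogen member, 2.26 Å, is shorter than that bond at the transition state of the amino member, 2.31 Å. On the receiving side of the hydrogen transfer, O5-H9 at the transition state of the amino member, 1.55 Å, is longer than that bond at the transition state of the hydrogen member, 1.31 Å. The charge on the substituted carbon differs as well: the charge on C7 at the transition state of the hydrogen member, 0.16 e, is more negative than that at the transition state of the amino member, 0.36 e. Regarding the place of each saddle point, the transition state of the amino member is early, whereas the transition state of the hydrogen member is central. On the energy of the step as a whole, the reaction energy in electronic energy at B3LYP-D3/TZVP in the gas phase (between the molecules of the two sides, each as the data set optimised it on its own) for the hydrogen member, -5.4 kcal/mol, is higher than that for the amino member, -22.4 kcal/mol.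

That leaves the hydroxyl bond on the giving side: H9-O9 at the transition state of the amino member, 1.01 Å, is shorter than that bond at the transition state of the hydrogen member, 1.12 Å. Does the H9-O9 distance go along with the barrier here?

In this pair the lower barrier in electronic energy at B3LYP-D3/TZVP in the gas phase goes with the shorter H9-O9 distance at the transition state.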